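Read off `CCOC(=O)/[CH:2]=[CH:6]/[CH2:7][S@@:8](C)=[O:5]>>CCOC(=O)[C@@H:2]([CH:6]=[CH2:7])[O:5][S:8]C`, an ethyl ester group sits on C2, one of the two alkene carbons, and C2 and C6 each carry one hydrogen. C6 is bonded to the methylene carbon C7, which links the chain to the sulfur atom S8. S8 bears a methyl group and the oxygen atom O5, drawn with a double bond, and it is a stereocentre as drawn. As drawn, from left to right, this step is a [2,3]-sigmatropic rearrangement of an allylic sulfoxide or selenoxide (the Mislow-Evans type).

The reactant is an ethyl ester whose carbon chain ends in a methyl sulfoxide. Both structures are drawn neutral, with no formal charge on any atom, and the two molecules are isomers. The reacting atoms are C2, C6, C7, S8 and O5, and at the saddle point they form a ring of five atoms. C2-O5 forms, joining the oxygen to the alkene carbon that holds the ester group. C7-S8 breaks, and the methylene carbon parts from sulfur. In the same step, C6-C7 rises to a double bond, C2-C6 drops to a single bond and S8-O5 drops to a single bond. No bond to hydrogen changes, and the ester group and the methyl group on S8 stay as drawn. The product `[CH2:7]=[CH:6][C@@H:2]([O:5][S:8]C)C(=O)OCC` is a sulfenate ester with a new terminal vinyl group. C2 now bears the ester group, a hydrogen, that vinyl group and O5, and it is a new stereocentre as drawn. O5 bridges C2 and S8, and S8 is no longer a stereocentre.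

Gas phase, electronic energies, barriers from the reactant at its lowest located minimum; the geometries come from B3LYP-D3(BJ)/def2-SVP. This step's barrier is 14.0 kcal/mol at B3LYP/def2-SVP and 12.6 kcal/mol at B3LYP-D3(BJ)/def2-SVP: it moves by -1.4 kcal/mol. The 99 steps of its class computed alike show -0.8 kcal/mol in the median for that change, eight of ten between -1.5 kcal/mol and +0.1 kcal/mol: this step lies inside that span. In eight of ten or more of these steps the class's median, added to the barrier at B3LYP/def2-SVP, gave the barrier at B3LYP-D3(BJ)/def2-SVP to within 0.9 kcal/mol: on a next step of the class computed alike allow for that much. On this step itself 14.0 kcal/mol with the median added gives 13.2 kcal/mol, 0.6 kcal/mol from the 12.6 kcal/mol at B3LYP-D3(BJ)/def2-SVP: within that allowance; taken as it is, the barrier at B3LYP/def2-SVP misses that at B3LYP-D3(BJ)/def2-SVP by 1.4 kcal/mol; this step is itself among the 99 steps counted. With the geometries unchanged, a better level, ωB97M-V/def2-TZVP, gives this step a barrier of 26.6 kcal/mol.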